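`C[C:9]#[N+:2][CH2-:1].C[Si](C)(C)[C:3]#[CH:4]>>C[Si](C)(C)[C:3]1=[CH:4][C:9](C)=[N:2][CH2:1]1`

`C[C:9]#[N+:2][CH2-:1].CS[C:3]#[CH:4]>>CS[C:3]1=[CH:4][C:9](C)=[N:2][CH2:1]1`

Taken from left to right as drawn, each of the two reactions is a 1,3-dipolar cycloaddition of a nitrile ylide to an alkyne.

The trimethylsilyl member and the methylthio member share one left-hand partner, the nitrile ylide, in which C9 is triple-bonded to the positively charged N2 and N2 carries the negatively charged methylene carbon C1. Beside it stands a terminal alkyne, with a triple bond between C3 and C4 and a hydrogen on C4. The right-hand side of each member is a single molecule with one five-membered ring. Reading round that ring gives C1, N2, C9, C4 and C3. Two bonds form, C9-C4 and C1-C3, and they tie the two ends of the ylide to the two ends of the alkyne. No link between two atoms is gone outright. The triple bond of the alkyne is a double bond between C3 and C4 on the right-hand side, and the carbon-nitrogen triple bond of the ylide is a carbon-nitrogen double bond there. The formal charges on N2 and C1 are gone. The one group that changes is the substituent on C3: a trimethylsilyl group, bonded through silicon, in the trimethylsilyl member, and a methylthio group, bonded through sulfur, in the methylthio member. On the left-hand side that group sits directly on the alkyne carbon C3. On the right-hand side it sits on the same atom, now a ring carbon that carries the new C1-C3 bond and the double bond to C4.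

The same structures, those optimised in the gas phase, are used in both media; a reaction energy is, for both members, the difference between the separate, relaxed molecules of the two sides, left-hand side subtracted from right-hand side; only the medium changes; the reaction energies stay electronic and at B3LYP-D3(BJ)/def2-SVP; a difference of 1.0 kcal/mol or less is too close to call; above that, the lower reaction energy is the more negative or less positive one.

The trimethylsilyl member's reaction energy in the gas phase amounts to -87.9 kcal/mol, the methylthio member's to -97.4 kcal/mol: a difference of 9.5 kcal/mol, and the methylthio member lies lower.

The trimethylsilyl member has a reaction energy of -87.0 kcal/mol in a conductor-like polarizable continuum model of acetonitrile, the methylthio member one of -96.9 kcal/mol: the methylthio member is lower in reaction energy by 9.9 kcal/mol.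

On paper, the methylthio member's reaction forwards and the trimethylsilyl member's backwards add up to an exchange, whose energy is the methylthio member's reaction energy less the trimethylsilyl member's.

The shifts from the gas phase to the conductor-like model of acetonitrile are +0.9 kcal/mol (the trimethylsilyl member) and +0.5 kcal/mol (the methylthio member); the difference was -9.5 kcal/mol and becomes -9.9 kcal/mol: a change of 0.4 kcal/mol.

From 305 reactions of this class 330 pairs were formed and counted: this change of medium shifts a reaction energy by 1.0 kcal/mol and the difference within a pair by 0.3 kcal/mol, median sizes; in eight pairs out of ten the difference changes by at most 0.6 kcal/mol; a lower member is named in the gas phase in 193 pairs; in the conductor-like model of acetonitrile that member stays lower in 177, gives way in none, and the call is too close in 16; this pair was itself counted for the class.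

For a pair of the class that was not counted, the difference in the gas phase is kept as the estimate in the conductor-like model of acetonitrile, with 0.6 kcal/mol either way covering eight cases out of ten; the ranking is kept in 177 of 193 ranked pairs; a difference changes by 0.3 kcal/mol in the median, a reaction energy on its own shifts by 1.0 kcal/mol: at least twice as much; whether the continuum model is right in itself, these counts do not say.

Held against that rule, this pair's difference changes by 0.4 kcal/mol, within the rule's 0.6 kcal/mol; in the gas phase as in the conductor-like model of acetonitrile, the lower reaction energy belongs to the methylthio member.

How often such an estimate holds was counted on some computed cases of the class; for further cases it may hold less often.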